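The forecaster thought at once of an intramolecular migration of the carbamoyl group. Before retelling the rest, what the drawings themselves show. The reactant is `[H]/N=[C:2](/[C:4](O)=[O:6])[C:1](N)=O`: C2 is the imine carbon, and it carries both the amide carbon C1 and the acid carbon C4, whose double-bonded oxygen is O6. The product is `N=[C:2]=[C:4](O)[O:6][C:1](N)=O`. Set side by side, the two drawings differ like this: C1-C2 breaks and C1-O6 forms. C1, C2, C4 and O6 make a ring of four atoms at the transition state.

Now the reasoning toward the barrier. The forecaster argued that a four-membered arrangement should give poor orbital alignment. It reasoned that the migrating carbon could not be completely bonded to either partner at the top, so the climb should be costly. Some relief was expected from three places. The forecaster thought the amide carbonyl could take up electron density as the oxygen attacks. It reasoned that the imine nitrogen could relieve negative charge building on C2. It thought the hydroxyl on C4 should make O6 a better nucleophile. The product was expected to lie above the reactant, because a strong carbon-carbon bond would be given up for a cumulated system.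

On geometry, the forecaster pictured a symmetric bridging structure, and it expected the two partial bonds to C1 to be equally long. The forecaster concluded that the transition state would be central.

The RGD1 data set reports no path followed from this saddle point at a DFT level; it assigned the saddle point to this reaction with a trained classifier. The saddle point and the energies are the set's: electronic energies at B3LYP-D3/TZVP in the gas phase, each side as the set optimised it. Ours, at B3LYP-D3(BJ)/def2-SVP on the set's geometries, are the bond orders (Wiberg, IAO basis) and the IAO charges.

Geometry of the four-membered ring comes next in my notes. The calculation gives lengths of 1.70 Å for C1-O6 and 2.21 Å for C1-C2 at the transition state. The bond orders at the same point show C1-O6 with a bond order of 0.51 and C1-C2 with a bond order of 0.27. The two ring bonds that stay bonded on both sides appear as C4-C2 with a bond order of 1.22 and C4-O6 with a bond order of 1.32. On how far each changing bond has come: C1-O6 has made 50% of its change in bond order, and C1-C2 has made 71% of its change in bond order. As one figure for both: on average the two forming and breaking bonds stand at 61% of their change in bond order. For the charges, the calculation puts 0.52 e on C1, -0.15 e on C2 and -0.39 e on O6.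

Then the energies. The calculation gives a barrier of 76.8 kcal/mol above the reactant. Between the two sides it gives a 35.8 kcal/mol reaction energy. For the way back it gives a reverse barrier of 41.0 kcal/mol above the product.

Item by item, for my own calibration. On the forming bond: the blind forecast of 1.95 Å for C1-O6 at the transition state came out 0.25 Å too long. On the breaking bond: the forecast of 1.95 Å for C1-C2 came out 0.26 Å too short. On the position of the saddle point: the blind forecast that the transition state would be central does not hold: the saddle point is late. On the height: the blind forecast of 48.0 kcal/mol for the barrier came out 28.8 kcal/mol too low.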